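`CN1CC[C:6](=[O:1])[C@H](C(c2ccccc2)c2ccccc2)C1.[RuH2:4]<-1<-2(<-[C-]#[O+])<-[P](C)(CC[NH:5]1CC[P]2(C)C)C`

Some things stay put on both sides of this step: the nitrogen of the ring keeps its methyl group, the diphenylmethyl group stays on the ring carbon beside C6, N5 keeps H5, and the pincer keeps its hold on Ru4. Now look at the whole step.

`CN1CC[C:6](=[O:1])[C@H](C(c2ccccc2)c2ccccc2)C1.[RuH2:4]<-1<-2(<-[C-]#[O+])<-[P](C)(CC[NH:5]1CC[P]2(C)C)C>>CN1CC[C@H:6]([O-:1])[C@H](C(c2ccccc2)c2ccccc2)C1.[RuH+:4]<-1<-2(<-[C-]#[O+])<-[P](C)(CC[NH:5]1CC[P]2(C)C)C`

What happens here is the shift of a hydride from a pincer complex of ruthenium to a carbonyl group, as far as the ion pair. What sits on the metal? In the starting complex Ru4 bears carbon monoxide and an amine pincer with two dimethylphosphino arms, and you will also find a second hydride there beside H4. Both geometries and energies were obtained with a neural network potential, OrbMol v2. Now turn to the partner: C6 carries O1 by a double bond, and this ketone group belongs to the ring. The two molecules form a single complex at the start. As drawn, C6-H4 forms while Ru4-H4 breaks.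

The forecaster was given the structures, the type of step, the method and a remark on the start, but no number. The forecaster reasoned that H4 stood opposite the other hydride, each pushing hard on the bond across from it, and that the electron-rich phosphino arms and the neutral amine made H4 an unusually good donor, with only the carbon monoxide drawing density back. It judged the ketone only moderately electrophilic and expected the diphenylmethyl group to cost little, as the small phosphine methyl groups left an open pocket. It took H5 on N5 for the key assist, expecting a hydrogen bond to O1 that held the ketone in place and tightened as charge built on oxygen. It reasoned that separating charge was costly and that the cation kept an empty site, yet judged that the tight pair and its strong hydrogen bond held the uphill climb to a moderate one. It therefore expected a low barrier and a somewhat late saddle point, with the ion pair only a little below it, C6-H4 still well stretched and Ru4-H4 noticeably extended.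

Now to the transition state: where does H4 stand? C6-H4 is 1.60 Å at the transition state, and Ru4-H4 is 1.77 Å in the transition state. The guess for C6-H4 in the transition structure, 1.50 Å, lay 0.10 Å too short. On Ru4-H4 at the transition state the forecaster said 1.87 Å, which is 0.10 Å too long. And how does the other side of the partnership look? At the transition state O1···H5 measures 1.72 Å, while N5-H5 is 1.04 Å at the saddle point. O1-C6 measures 1.26 Å at the saddle point, and at the transition state Ru4-N5 comes to 2.18 Å. What about the angles? The angle Ru4-H4-C6 measures 150° in the transition structure, and the angle N5-H5-O1 measures 164° in the transition structure. No bond lengths are given for the start and the end, as too few were checked.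

Now for the energies. OrbMol v2 imitates ωB97M-V/def2-TZVPD, and a small network taught at this level on like steps corrected the electronic energies. Zero-point energy is left out of the electronic energies, while a hydrogen moves in this step. Energies are gas-phase electronic energy, counted from the first minimum. The step climbs over a 7.1 kcal/mol barrier. The barrier counts from one conformer and arrangement of the partners, and a lower one is not ruled out. The guess of 11.0 kcal/mol for the barrier lay 3.9 kcal/mol too high.

And where does the step finish? The step ends at an ion pair, in which O1 is held by H5 on N5, and the drawing omits it, but at the end H4 is still held by Ru4 as well. The second minimum sits 4.8 kcal/mol above the first. The forecast of 5.0 kcal/mol for the end minus the start proved 0.2 kcal/mol too high. That leaves a return barrier of 2.3 kcal/mol. One barrier of the step, forward or back, lies near the error of the method.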